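The bond to be made in `C/[N:2]=[C:9](C)/[N:8]=[CH:6]\C>>C[N:2]1[CH:6](C)[N:8]=[C:9]1C` is C6-N2, and the bonds that change order are C6-N8, C9-N8 and C9-N2. Steps of two public data sets, computed anew, with the same pattern of forming, breaking and order-changing bonds between the same elements make up its class. In this step one bond forms, three bonds change order and none breaks, and all four join a carbon atom to a nitrogen atom. The reactant is an open chain of four atoms in the sequence N2, C9, N8, C6. C9-N2 and C6-N8 are drawn double and C9-N8 is drawn single, so the two double bonds are conjugated through C9-N8. N2, at one end of the chain, bears a methyl group and has no further substituent. C9 bears a methyl group and no hydrogen. N8, an inner atom of the chain, has no substituent, only its bonds to C9 and C6. C6, at the other end, bears a methyl group and one hydrogen. The reaction is a closure within one molecule: the two ends of the chain become bonded to each other, and reactant and product are isomers with the same seven heavy atoms, five carbon and two nitrogen. At the saddle point the reacting atoms form a ring of four atoms. C6-N8 drops to a single bond, C9-N2 drops to a single bond and C9-N8 rises to a double bond. The product is a four-membered ring closed by the new C6-N2 bond, and C9-N8 is its one double bond. C6 now bears N2, N8, its methyl group and its hydrogen, all through single bonds, and N2 now bears three single bonds, to its methyl group, C6 and C9. The three methyl groups stay on the atoms that carry them in the reactant. Counted from the minimum at the reactant end of the path: electronic energies, gas phase, geometries from B3LYP-D3(BJ)/def2-SVP throughout. From M06-2X/def2-TZVP to ωB97M-V/def2-TZVP this step's barrier goes from 36.0 kcal/mol to 34.0 kcal/mol: by -2.0 kcal/mol. Eight of ten of the 33 steps of its class computed alike show a move between -2.3 kcal/mol and -1.4 kcal/mol, with a median of -1.9 kcal/mol: this step lies inside that span. What to allow for on a next step of this class computed alike: 0.5 kcal/mol around the barrier at M06-2X/def2-TZVP with the class's median added, as in eight of ten or more of these steps. On this step itself 36.0 kcal/mol with the median added gives 34.1 kcal/mol, 0.1 kcal/mol from the 34.0 kcal/mol at ωB97M-V/def2-TZVP: within that allowance; without the median added the miss is 2.0 kcal/mol; this step is one of the 33 steps counted.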